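`[CH:7]#[N+:2][O-:9].[CH2:8]=[O:5]>>[CH:7]1=[N:2][O:9][CH2:8][O:5]1`

`Cl[C:7]#[N+:2][O-:9].[CH2:8]=[O:5]>>Cl[C:7]1=[N:2][O:9][CH2:8][O:5]1`

Read from left to right, both reactions drawn here are of one class: each is a 1,3-dipolar cycloaddition of a nitrile oxide to a carbonyl group.

The one change: C7 carries hydrogen in the hydrogen member and chlorine in the chloro member. Nothing else in the drawings differs. Each member starts from two molecules. One is the nitrile oxide, a three-atom chain with C7 triple-bonded to N2, a formal plus charge on N2 and a formal minus charge on O9. The other is formaldehyde, with C8 double-bonded to O5. Two bonds form in both members: C7-O5 and O9-C8. No bond is lost outright in the drawing: C7-N2 drops to a double bond and O5-C8 drops to a single bond. The varied group therefore stands directly on an atom that takes on a new bond. Each product is a neutral five-membered ring, running C7, N2, O9, C8, O5, with C7 double-bonded to N2, C8 as a methylene, and C7 keeping its hydrogen or chlorine.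

Every barrier below is computed at B3LYP-D3(BJ)/def2-SVP in the gas phase; no lower barrier is named where the two lie within 1.0 kcal/mol; no structure is optimised anew for the other kind of energy: geometries and harmonic frequencies are those of B3LYP-D3(BJ)/def2-SVP; the zero of both barriers is the separated molecules; the zero-point-corrected energy is the electronic energy plus the zero-point energy of the harmonic vibrations.

In electronic energy, the hydrogen member has a barrier of 11.7 kcal/mol and the chloro member one of 6.0 kcal/mol, a gap of 5.7 kcal/mol with the chloro member as the lower.

In the zero-point-corrected energy the barrier is 14.1 kcal/mol for the hydrogen member and 7.9 kcal/mol for the chloro member; between the two lies a gap of 6.2 kcal/mol, the chloro member being the lower.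

Between electronic energy and the zero-point-corrected energy the two barriers move by +2.4 kcal/mol (the hydrogen member) and +1.9 kcal/mol (the chloro member); with its sign, as the chloro member's barrier less the hydrogen member's, the gap reads -5.7 kcal/mol and then -6.2 kcal/mol: a move of 0.5 kcal/mol.

For the 38 pairs counted in this class, which 39 reactions make up, a barrier's move has a median size of 1.3 kcal/mol, a gap's move one of 0.6 kcal/mol, and eight of ten gaps move by no more than 0.8 kcal/mol; counted over the 33 pairs whose gap is called in electronic energy: the same order in the zero-point-corrected energy in 33, the other order in none, too close to call in none; this pair is among those counted.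

As for a further pair of this class, the estimate of the gap in the zero-point-corrected energy is the gap in electronic energy, to within 0.8 kcal/mol in eight cases of ten; against a gap's 0.6 kcal/mol, a barrier's own median move is 1.3 kcal/mol: twice as much or more; none of these numbers says how accurate the harmonic treatment is.

The gap of this pair moves by 0.5 kcal/mol, which lies within the 0.8 kcal/mol that covers eight cases of ten; the order of the two holds, with the chloro member the lower in electronic energy as in the zero-point-corrected energy.

How often such an estimate holds was counted on some computed cases of the class; for further cases it may hold less often.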